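Student: Can you walk me through this step, starting from the drawing? `Cl[C:2]#[N+:8][O-:1].c1coc([CH:6]=[O:5])n1>>Cl[C:2]1=[N:8][O:1][C@H:6](c2ncco2)[O:5]1`

Tutor: At the top of the path, how far has each of the two new bonds come? To get there, we read the structures with care. As drawn, from left to right, this step is a 1,3-dipolar cycloaddition of a nitrile oxide to a carbonyl group. Partner A is `[O-:1][N+:8]#[C:2]Cl`, which bears O1, C2 and N8, and partner B is `[O:5]=[CH:6]c1ncco1`, which bears O5 and C6.

Partner A is a short chain: a chlorine on C2, a triple bond from C2 to N8, and O1 on N8. The formal positive charge stands on N8 and the formal negative charge on O1. Partner B carries an aldehyde group, with O5 double-bonded to C6. C6 also holds a hydrogen and a ring substituent. That substituent is a five-membered ring with one oxygen and one nitrogen among its atoms.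

Now compare the two sides of the drawing. Two bonds form, C2-O5 and O1-C6, so the ends of partner A both become tied to partner B. O5-C6 drops to a single bond, and C2-N8 ends as a double bond, with the chlorine staying on C2. The new ring counts five atoms.

How long are the new bonds at the saddle point? The calculation finds lengths of 1.95 Å for C2-O5 and 2.21 Å for O1-C6 at the transition state, and the reacting atoms form a ring of five atoms there. For comparison, the closed ring has C2-O5 at 1.35 Å at the product end of the path and O1-C6 at 1.43 Å.

Bond orders take the question further. By bond order is meant the Wiberg bond order in the IAO basis, by charge the IAO charge, at B3LYP-D3(BJ)/def2-SVP. The new bonds show a C2-O5 bond order of 0.31 at the transition state and an O1-C6 bond order of 0.25. The two forming bonds have made 28% of their change in bond order on average. C2-O5 and O1-C6 are about equally far along at the transition state. The saddle point is early, and the path has a single stage. What of the bonds already present in the partners? They stand at an O5-C6 bond order of 1.56 at the transition state, a C2-N8 bond order of 2.07 and an O1-N8 bond order of 1.33.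

Which partner gives electrons as the two meet? Here partner A has given up 0.06 e of charge at the transition state, and partner B has taken up 0.06 e of charge at the transition state. On the orbital side, the gap from the HOMO of partner A to the LUMO of partner B at B3LYP-D3(BJ)/def2-SVP, 4.9 eV, is smaller than the gap from the HOMO of partner B to the LUMO of partner A at B3LYP-D3(BJ)/def2-SVP, 6.9 eV.

How high is this point? The level is ωB97M-V/def2-TZVP//B3LYP-D3(BJ)/def2-SVP in the gas phase and the energies are given in electronic energy with zero-point energy, unless something else is named; a barrier is counted from the complex of the two partners. The calculation gives a barrier in electronic energy with zero-point energy above the complex of the two partners at ωB97M-V/def2-TZVP//B3LYP-D3(BJ)/def2-SVP in the gas phase that comes to 14.1 kcal/mol.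

What does it cost to bend each partner into shape? In the computed structures, the electronic distortion energy of partner B at B3LYP-D3(BJ)/def2-SVP in the gas phase, 4.9 kcal/mol, is smaller than that of partner A, 19.7 kcal/mol. The 19.7 kcal/mol of electronic energy to distort partner A, the 4.9 kcal/mol of electronic energy to distort partner B and the electronic interaction energy of -18.0 kcal/mol between them add up to the barrier of 6.6 kcal/mol in electronic energy above the separated molecules at B3LYP-D3(BJ)/def2-SVP in the gas phase.

And where does the step end? The computed path closes with a reaction energy of -37.0 kcal/mol in electronic energy with zero-point energy between the minima at the two ends of the path at ωB97M-V/def2-TZVP//B3LYP-D3(BJ)/def2-SVP in the gas phase.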